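I start from the drawn structures. The methyl member is `C[C:9](N)([C:4](N)=[O:6])[C:5](N)=O`, and it goes to `C/[C:9](N)=[C:4](/N)[O:6][C:5](N)=O`. The hydrogen member is `N[C:5](=O)[CH:9](N)[C:4](N)=[O:6]`, and it goes to `N[C:5](=O)[O:6]/[C:4](N)=[CH:9]/N`. In each reactant C9 carries an amino group and two amide carbons, C4 and C5. O6 is the carbonyl oxygen on C4. The fourth group on C9 is methyl or hydrogen, and that is the only thing changed.

What has to happen? The C5-O6 bond forms. The bond from C9 to C5 breaks. C9-C4 rises to a double bond, and C4-O6 drops to a single bond. The reacting atoms C9, C4, O6 and C5 close a ring of four atoms at the transition state. The varied group sits directly on C9, an atom that gives up a bond.

Before any number I note what a forecaster made of this. The forecaster reasoned that C9 would become short of electrons as the migrating carbon leaves, and that a methyl group should steady this better than a hydrogen. It reasoned that the growing double bond would carry one substituent more in the methyl case, and that this should help already at the saddle point. The forecaster thought the fully substituted C9 would find relief on becoming planar. The forecaster expected the methyl member to have the lower barrier, by a moderate margin.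

I fix the convention: the level is ωB97M-V/def2-TZVP//B3LYP-D3(BJ)/def2-SVP in the gas phase and the energies are given in electronic energy, unless something else is named; a barrier is counted from the minimum at the reactant end of the path. As to which member, the blind forecast that the methyl member would have the lower barrier does not hold: the barrier in electronic energy above the minimum at the reactant end of the path at ωB97M-V/def2-TZVP//B3LYP-D3(BJ)/def2-SVP in the gas phase for the hydrogen member, 71.1 kcal/mol, is lower than that for the methyl member, 72.2 kcal/mol. On the size of the gap, the blind forecast of 3.0 kcal/mol for the gap by which the methyl member would lie below the other, both barriers taken in electronic energy above the minimum at the reactant end of the path at ωB97M-V/def2-TZVP//B3LYP-D3(BJ)/def2-SVP in the gas phase, came out 4.1 kcal/mol too large. From one member to the other, the barrier in electronic energy above the minimum at the reactant end of the path at ωB97M-V/def2-TZVP//B3LYP-D3(BJ)/def2-SVP in the gas phase of the methyl member lies 1.1 kcal/mol above that of the hydrogen member.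

Now I look at each transition state. A word on the measure: the bond orders are of Wiberg's kind, in the IAO basis, at B3LYP-D3(BJ)/def2-SVP. The methyl group stands on C9. I ask about the breaking bond at that atom: the share of its change in bond order that C5-C9 has made at the transition state of the hydrogen member, 64%, and the share of its change in bond order that C9-C5 has made at the transition state of the methyl member, 65%, are about the same. Then the new bond to O6: the share of its change in bond order that C5-O6 has made at the transition state of the hydrogen member, 51%, and that at the transition state of the methyl member, 55%, are about the same. For the two bonds averaged, the mean share of their change in bond order that the two forming and breaking bonds have made at the transition state of the hydrogen member, 57%, and that at the transition state of the methyl member, 60%, are about the same. How evenly do the bonds change? In the calculation the synchronicity at the transition state of the hydrogen member, 0.89, and that at the transition state of the methyl member, 0.92, are about the same. On the position along the path, the transition state is central in both members. Where does the step end? At the far minima, the reaction energy in electronic energy between the minima at the two ends of the path at ωB97M-V/def2-TZVP//B3LYP-D3(BJ)/def2-SVP in the gas phase for the hydrogen member, 27.9 kcal/mol, and that for the methyl member, 27.6 kcal/mol, are about the same. I close with the geometry's own method. The hydrogen member shows a barrier for the hydrogen member of 71.0 kcal/mol in electronic energy above the minimum at the reactant end of the path at B3LYP-D3(BJ)/def2-SVP in the gas phase. The methyl member has a barrier for the methyl member of 71.9 kcal/mol in electronic energy above the minimum at the reactant end of the path at B3LYP-D3(BJ)/def2-SVP in the gas phase.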